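The forecaster could see the two drawn structures, the list of bonds that change, the method and the medium. It could see no energy, no distance and no geometry of the saddle point.

The drawing itself says a good deal. The reactant `[CH2:3]=[N+:1]([CH2:8]C)[C@]1(N)[CH-:2]C1` carries a formal positive charge on N1 and a formal negative charge on the ring carbon C2. One quaternary ring carbon, which also bears the amino group, stands between these two atoms. N1 holds an ethyl group through C8 and a double bond to the terminal methylene C3. In the product `[CH2:3]=[N:1]C1(N)C[CH:2]1[CH2:8]C` the ethyl group sits on C2, and N1 is a neutral imine nitrogen, with both formal charges gone. Written with labels, the step is `C[CH2:8][N+:1]([C@@]1(N)C[CH-:2]1)=[CH2:3]>>C[CH2:8][CH:2]1CC1(N)[N:1]=[CH2:3]`. C2-C8 forms and C8-N1 breaks, and the three-membered ring stays intact.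

The forecaster pictured the step as a displacement inside one molecule, in which the lone pair on C2 would attack C8 while N1 departs. It reasoned that the short tether would force a four-centred arrangement, and that a collinear attack would then be out of reach. That geometry, the forecaster argued, should keep the barrier from being trivial. Against this, the forecaster thought that cancelling a separated negative and positive charge would release a great deal of energy. On that ground it expected an early transition state. The breaking bond to nitrogen should then be stretched only somewhat, and the new carbon-carbon contact should still be long.

Now to the optimised saddle point, starting with its geometry. It is a true transition state with a single imaginary frequency of 540i cm-1. For the new bond, the optimised structure has C2-C8 at 2.43 Å at the transition state, against C2-C8 at 1.53 Å at the product end of the path. The blind forecast of 2.30 Å for C2-C8 at the transition state came out 0.13 Å too short, which counts as a hit. The ethyl group's old anchor starts with C8-N1 at 1.47 Å at the reactant end of the path, and the saddle point shows C8-N1 at 2.01 Å at the transition state. On this second distance, the forecast of 1.90 Å for C8-N1 came out 0.11 Å too short, which counts as a hit.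

Distances alone do not say how much bonding is left or already made. For that a convention is needed: the bond orders are of Wiberg's kind, in the IAO basis and the charges are IAO charges, at B3LYP-D3(BJ)/def2-SVP. The calculation finds a C2-C8 bond order of 0.38 at the transition state and a C8-N1 bond order of 0.47. Alongside them stands a C3-N1 bond order of 1.78. Set against the whole change of each bond, C2-C8 stands at 37% of its change in bond order, and C8-N1 stands at 51% of its change in bond order. In the motion across the saddle, C8-N1 makes up 74% of the stretching of the two forming and breaking bonds in the imaginary mode. As a whole, along the path the bonds change in one stage. For the pair of bonds, the two forming and breaking bonds have made 44% of their change in bond order on average at the transition state. As to where the saddle point lies on the path, the blind forecast that the transition state would be early does not hold: the saddle point is central.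

The charges tell how the two formal charges of the drawing look in the computed density. The carbanion carbon goes from a charge of -0.45 e on C2 at the reactant end of the path to a charge of -0.30 e on C2 at the transition state. The nitrogen goes from a charge of 0.01 e on N1 at the reactant end of the path to a charge of -0.13 e on N1 at the transition state.

What remains is the energy, and here a convention comes in as well: unless something else is named, an energy here is an electronic energy at ωB97M-V/def2-TZVP on geometries from B3LYP-D3(BJ)/def2-SVP in the gas phase, and a barrier is counted from the minimum at the reactant end of the path. From end to end the step comes with a reaction energy of -67.1 kcal/mol in electronic energy between the minima at the two ends of the path at ωB97M-V/def2-TZVP//B3LYP-D3(BJ)/def2-SVP in the gas phase. The climb to the saddle point comes out as a 36.3 kcal/mol barrier in electronic energy above the minimum at the reactant end of the path at ωB97M-V/def2-TZVP//B3LYP-D3(BJ)/def2-SVP in the gas phase. The blind forecast of 20.0 kcal/mol for the barrier in electronic energy above the minimum at the reactant end of the path at ωB97M-V/def2-TZVP//B3LYP-D3(BJ)/def2-SVP in the gas phase came out 16.3 kcal/mol too low.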